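Here is today's case, and for the moment you have the structures and nothing else: `CC(C)(C)OC(=O)[C@H]1C[C@@H](C(=O)O)[N@@H+:5]1[C@@:10](C)(Oc1ccccc1)[O-:6].c1c[c:1]([nH:9]cc1)=[O:11]>>OC([C@H]1[N:5]([C@@:10](Oc2ccccc2)([OH:6])C)[C@H](C1)C(OC(C)(C)C)=O)=O.[c:1]1([n:9]cccc1)[OH:11]`.

The forecaster thought of the charges before anything else. It reasoned that a charge-separated species in the gas phase would be strongly driven to neutralise. How would that show up? The forecaster reasoned that the alkoxide oxygen O6 would be extremely basic in the gas phase. It reasoned that the ammonium proton on N5 would be quite acidic too. The pyridone should bridge the two charged sites, and its ring with the substrate should be roomy enough for nearly linear proton transfers. So what height would you write down? The forecaster expected a low barrier, paid for by tightening that ring and by moving the protons in a coordinated way. And what should the transition state look like? The forecaster expected the proton going to O6 to run ahead because the alkoxide should be the strongest base present. H9 should therefore lie close to O6 in the transition state. H5 should remain attached to N5 and should be clearly stretched toward O11. The forecaster reasoned that O11 would gain basicity once the pyridone lost H9.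

The change drawn is a proton relay through 2-pyridone that turns a zwitterionic tetrahedral adduct into the neutral form.

Before any numbers, read the drawing with me. In the substrate, N5 carries H5 and a positive charge, and O6 on C10 carries a negative charge. C10 also bears a methyl group and a phenoxy group. In the pyridone, N9 carries H9 and C1 carries O11 as a carbonyl oxygen. Which bonds must change? O6-H9 and H5-O11 form, while N5-H5 and N9-H9 break. In the products, N5 and O6 are neutral, and the former H5 sits on O11 of the ring that has given up H9.

The neural network potential OrbMol v2 provided the energies and structures. Mind that gas-phase electronic energy is meant, counted from the starting minimum; in that minimum the molecules form one complex.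

What does the whole step give you? It comes with a -5.5 kcal/mol reaction energy, from the first minimum to the last, with the products together as one complex. How high is the climb? The computation shows a barrier of 4.1 kcal/mol. The blind forecast of 3.0 kcal/mol for the barrier was 1.1 kcal/mol too low. A single arrangement and conformer of the partners was followed, and a lower one may exist.

Now to the protons. For a yardstick on H9, take O6-H9 measuring 0.99 Å at the end of the path. Next comes O6-H9 measuring 1.15 Å in the transition structure. The guess of 1.10 Å for O6-H9 ended up 0.05 Å too short. What about the bond that H9 leaves? In the pyridone you read N9-H9 measuring 1.05 Å in the path's first minimum and N9-H9 measuring 1.35 Å at the saddle point.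

The Wiberg bond orders are those of GFN2-xTB. With that in hand, how far has each bond changed? The two bonds at H9 show a bond order of 0.51 for O6-H9 in the transition structure and a bond order of 0.36 for N9-H9. The two bonds at H5 show a bond order of 0.69 for N5-H5 and a bond order of 0.20 for H5-O11. What of the heavy atoms around them? Here you find a bond order of 1.13 for C10-O6, a bond order of 0.79 for N5-C10 and a bond order of 1.37 for O11-C1.

Back to H5, and to lengths. On the O11 side you have an H5-O11 separation of 1.48 Å at the saddle and H5-O11 measuring 0.99 Å in the path's last minimum. On the N5 side you have an N5-H5 separation of 1.04 Å at the start of the path and N5-H5 measuring 1.11 Å at the transition state. The forecast of 1.18 Å for N5-H5 lay 0.07 Å too long. The potential stands in for ωB97M-V in def2-TZVPD. To agree with DFT on similar steps, the energy of the saddle point was lowered by three tenths of a kcal/mol. Zero-point energy is left out of the electronic energies, while a hydrogen moves in this step.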